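The reaction `Fc1ccccc1C[S:9][O:4][CH2:6][C:5]#[CH:2]>>Fc1ccccc1C[S@@:9]([CH:2]=[C:5]=[CH2:6])=[O:4]` has one bond to make, C2-S9, and one to break, C6-O4. The step drawn here, read from left to right, is a [2,3]-sigmatropic rearrangement of a propargylic sulfenate to an allenyl sulfoxide. The reactant `[CH:2]#[C:5][CH2:6][O:4][S:9]Cc1ccccc1F` is an open chain attached to a six-membered benzene ring, and that ring carries a fluorine atom on the carbon next to the one bearing a benzylic methylene group. This methylene group is bonded to S9, which in the reactant has just one other neighbour, O4. O4 in turn is singly bonded to C6, a methylene carbon with two hydrogens. C6 is attached to C5, which bears no hydrogen and is joined by a triple bond to C2, the terminal alkyne carbon with its one hydrogen. The chain of reacting atoms therefore runs S9, O4, C6, C5, C2, and its two ends, S9 and C2, are the atoms that become bonded. At the saddle point these reacting atoms form a ring of five atoms. The fluorinated ring and the benzylic methylene group take part in none of the bond changes. In the product `[CH2:6]=[C:5]=[CH:2][S@@:9](=[O:4])Cc1ccccc1F`, the new C2-S9 bond links sulfur to the carbon chain, and O4 has lost its bond to carbon and stands on S9 alone, with O4-S9 drawn as a double bond. C5 now carries two double bonds, one to C2 and one to C6, which makes an allene, and S9 is drawn as a stereocentre of defined configuration. Both barriers are electronic energies in the gas phase, counted from the reactant at its lowest located minimum, on geometries from B3LYP-D3(BJ)/def2-SVP. This step's barrier reads 20.2 kcal/mol at B3LYP-D3(BJ)/def2-SVP and 22.8 kcal/mol at ωB97M-V/def2-TZVP, a move by +2.6 kcal/mol. For that change the class's median is +1.4 kcal/mol over 65 steps computed alike; eight of ten lie between 0.0 kcal/mol and +2.8 kcal/mol; this step lies inside that span. A next step of this class computed alike: its barrier at B3LYP-D3(BJ)/def2-SVP plus the class's median, give or take 1.4 kcal/mol, is what to expect at ωB97M-V/def2-TZVP: it held in eight of ten or more of these steps. For this step too the sum came within the allowance: 21.6 kcal/mol, 1.2 kcal/mol from its barrier at ωB97M-V/def2-TZVP; taken as it is, the barrier at B3LYP-D3(BJ)/def2-SVP misses that at ωB97M-V/def2-TZVP by 2.6 kcal/mol; this step is one of the 65 steps counted.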